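`C[C@@H:4]1[O:9][C:8](=O)[CH2:2][CH:5]=[C:7]1c1ccc(Cl)cc1`

Two bonds break, C2-C8 and C4-O9. Of the other ring bonds, C2-C5, C7-C4 and O9-C8 each rise to a double bond, and C5-C7 drops to a single bond. The whole change, with its labels, is `C[C@@H:4]1[O:9][C:8](=O)[CH2:2][CH:5]=[C:7]1c1ccc(Cl)cc1>>C/[CH:4]=[C:7](\c1ccc(Cl)cc1)[CH:5]=[CH2:2].O=[C:8]=[O:9]`.

The reactant, `C[C@@H:4]1[O:9][C:8](=O)[CH2:2][CH:5]=[C:7]1c1ccc(Cl)cc1`, is a six-membered cyclic ester with one oxygen and five carbons in its ring. Going round that ring from the stereocentre, C4 carries a methyl group and one hydrogen, and it is bonded to the ring oxygen O9 and to C7. O9 is bonded to the carbonyl carbon C8. C8 is bonded in turn to the methylene carbon C2, which carries two hydrogens and is bonded to C5. C5 carries one hydrogen and is joined by the ring's double bond to C7. C7 carries the para-chlorophenyl group and is bonded to C4, which completes the circuit.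

The ring gives two molecules. C8 leaves with O9 and its carbonyl oxygen as carbon dioxide, `O=C=O`. The four carbons C2, C5, C7 and C4 stay joined in one chain, the diene `C/[CH:4]=[C:7](\c1ccc(Cl)cc1)[CH:5]=[CH2:2]`. In the diene, C2 is an unsubstituted methylene end. C5 is an inner carbon that keeps its one hydrogen. C7 is the other inner carbon and still bears the para-chlorophenyl group, whose ring is unchanged. C4 is the far end of the chain and still bears its methyl group and its hydrogen, but it is no longer a stereocentre. As drawn, the methyl group and the para-chlorophenyl group stand on the same side of the double bond between C4 and C7.

A card of this reaction's class is counted over 55 reactions that we have computed ourselves, each with a path that joins its two ends; each is, as drawn, a retro-hetero-Diels-Alder loss of carbon dioxide from a 3,6-dihydro-2-pyranone to a diene; all of them are computed here along the path that forms the new stereogenic double bond in the (Z) form, and start from a 3,6-dihydro-2-pyranone with groups at position 6 and on the double bond; the card was counted without this reaction, of which the same holds. A barrier counts from the minimum at the reactant end of the path; all energies are electronic, at ωB97M-V/def2-TZVP//B3LYP-D3(BJ)/def2-SVP in the gas phase. On the card the middle eight tenths of the barriers run from 42.1 kcal/mol to 50.2 kcal/mol, around a median of 46.4 kcal/mol: that median is the estimate for this reaction. Tried on its own members, each left out in turn, the median of the others misses the calculated barrier by 2.9 kcal/mol on the mean; 31% of these estimates lie within two kcal/mol. Computed for this reaction itself, the barrier is 42.6 kcal/mol. This barrier lies inside the span in which eight of ten of the card's barriers lie. At 3.8 kcal/mol too high, the estimate's miss is larger than the card's mean error of 2.9 kcal/mol. At the saddle point, C2-C8 measures 1.72 Å to 1.79 Å in eight of ten of the card's reactions; the estimate, their median, is 1.76 Å, the calculated length 1.76 Å, 0.00 Å apart; C4-O9 measures 2.19 Å to 2.29 Å in eight of ten of the card's reactions; the estimate, their median, is 2.25 Å, the calculated length 2.21 Å, 0.04 Å apart. By how far its bonds have changed, this is a central transition state.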